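Let us put the two molecules on the board: `[OH:4][CH3:7]` and `C=C(C)[C:5](O)=[O:3]`. In the alcohol, C7 carries H7 and is singly bonded to O4, and O4 carries H4. In the acid, C5 is doubly bonded to O3, bears a hydroxyl group, and is attached to an alkene carbon that also holds a methyl group. The products are `[O:4]=[CH2:7]` and `C=C(C)[CH:5](O)[OH:3]`.

What has to change? C7-H7 breaks and O4-H4 breaks. H7-C5 forms and H4-O3 forms. C7-O4 rises to a double bond, and C5-O3 drops to a single bond. The reacting atoms form a ring of six atoms at the saddle point.

What would we guess from the drawing alone? The forecaster reasoned that the hydroxyl group on the carbonyl carbon should feed its lone pair into the carbonyl and make that carbon a reluctant acceptor. It thought that the neighbouring alkene would weaken the acceptor further. The forecaster judged the carbon-bound hydrogen of a plain alcohol to be a poor hydride, and it reasoned that nothing else in the system would help. It also expected the product side to lie above the reactant side, so a tall barrier was expected. The forecaster argued that moving the proton toward the carbonyl oxygen should make the carbon more willing to take its hydrogen. It therefore expected O4-H4 to be further along than C7-H7 at the saddle point, with both bonds clearly stretched.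

The saddle point and the energies are the RGD1 data set's: electronic energies at B3LYP-D3/TZVP in the gas phase, each side as the set optimised it, each molecule on its own. The set assigned the saddle point to this reaction with a trained classifier and reports no path followed from it at a DFT level. Bond orders (Wiberg, IAO basis) and IAO charges are ours, at B3LYP-D3(BJ)/def2-SVP on the set's geometries.

We look at the four distances in the ring, where the optimised saddle point has 1.34 Å for H7-C5 and 1.10 Å for H4-O3 and 1.36 Å for C7-H7 and 1.33 Å for O4-H4 at the transition state. For the hydrogen on carbon, the forecast of 1.38 Å for C7-H7 came out 0.02 Å too long, which counts as a hit. The forecast of 1.25 Å for O4-H4 came out 0.08 Å too short, which counts as a hit.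

How far has each bond come? On the hydrogen between the two carbons: at the transition state, C7-H7 and H7-C5 are about equally far along. In shares of bond order, C7-H7 has made 53% of its change in bond order at the transition state, and O4-H4 has made 64% of its change in bond order. Comparing these two breaking bonds, the blind forecast that O4-H4 would be further along than C7-H7 at the transition state has the numbers leaning in its favour: they put O4-H4 ahead, though not by enough on every measure for a firm call. As for where the saddle point sits between the two sides, this is a central transition state.

Now the height. The calculation gives a barrier above the separate reactants that comes to 39.4 kcal/mol. Against that number, the blind forecast of 45.0 kcal/mol for the barrier came out 5.6 kcal/mol too high. Next comes a 24.8 kcal/mol reaction energy. The way back then has a reverse barrier of 14.5 kcal/mol above the separate products.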